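`C[C@H:8]1[CH:1]=[C:3](c2ccc(F)cc2)[CH2:6][C:2]1=[O:7]`

A: Look at the drawing. The reactant is a five-membered cyclic ketone. The carbonyl carbon C2 sits between C8, which bears a methyl group, and the methylene carbon C6, while C3 carries a fluorophenyl group and a ring double bond to C1. The step as drawn is `C[C@H:8]1[CH:1]=[C:3](c2ccc(F)cc2)[CH2:6][C:2]1=[O:7]>>C/[CH:8]=[CH:1]\[C:3](c1ccc(F)cc1)=[CH2:6].[C-:2]#[O+:7]`.

B: What changes?

A: C8-C2 and C6-C2 break, C8-C1 and C3-C6 each rise to a double bond, C1-C3 drops to a single bond, C2-O7 rises to a triple bond, and C2 leaves with O7 as carbon monoxide. As drawn, from left to right, this step is a cheletropic loss of carbon monoxide from a cyclic ketone to a diene.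

B: What would one expect from the structures alone?

A: The forecaster reasoned that the conjugated, aryl-extended diene would form at the price of two strong carbon-carbon sigma bonds. It concluded that the electronic reaction energy should stay positive. The forecaster argued that two sigma bonds must stretch in the transition state, while the new pi bonds should be only partly formed. It expected the departing carbon monoxide to pass through a bent geometry. It reasoned that the aryl and methyl groups would stabilise the transition state somewhat.

B: Then fix the terms before any number.

A: Energies are given in electronic energy at ωB97M-V/def2-TZVP//B3LYP-D3(BJ)/def2-SVP in the gas phase, unless something else is named, and a barrier is counted from the reactant at its lowest located minimum. For this saddle point the calculation finds a barrier in electronic energy above the reactant at its lowest located minimum at ωB97M-V/def2-TZVP//B3LYP-D3(BJ)/def2-SVP in the gas phase that comes to 60.4 kcal/mol. The blind forecast of 46.0 kcal/mol for the barrier in electronic energy above the reactant at its lowest located minimum at ωB97M-V/def2-TZVP//B3LYP-D3(BJ)/def2-SVP in the gas phase lies 14.4 kcal/mol under the calculated value.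

B: Now walk through the kinds of energy, starting from that bare electronic value.

A: The first entry is a barrier in electronic energy with zero-point energy above the reactant at its lowest located minimum at ωB97M-V/def2-TZVP//B3LYP-D3(BJ)/def2-SVP in the gas phase that comes to 57.8 kcal/mol. Next comes a barrier in enthalpy above the reactant at its lowest located minimum at ωB97M-V/def2-TZVP//B3LYP-D3(BJ)/def2-SVP in the gas phase that comes to 58.2 kcal/mol. The harmonic treatment then yields a barrier in free energy (harmonic, 1 atm) above the reactant at its lowest located minimum at ωB97M-V/def2-TZVP//B3LYP-D3(BJ)/def2-SVP in the gas phase that comes to 57.5 kcal/mol. Treating the low modes separately yields a barrier in free energy (low modes after Grimme, 1 atm) above the reactant at its lowest located minimum at ωB97M-V/def2-TZVP//B3LYP-D3(BJ)/def2-SVP in the gas phase that comes to 57.4 kcal/mol.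

B: What is the standard state in all this?

A: The standard state of a free energy for dissolved species is the reference concentration at which each species is counted. On that footing the saddle point has a barrier in free energy (harmonic, 1 M) above the reactant at its lowest located minimum at ωB97M-V/def2-TZVP//B3LYP-D3(BJ)/def2-SVP in the gas phase that comes to 57.5 kcal/mol. The low-mode treatment on the same footing has a barrier in free energy (low modes after Grimme, 1 M) above the reactant at its lowest located minimum at ωB97M-V/def2-TZVP//B3LYP-D3(BJ)/def2-SVP in the gas phase that comes to 57.4 kcal/mol.

B: Same geometries, other levels?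

A: The barrier in electronic energy above the reactant at its lowest located minimum in the gas phase, always with the saddle point and the minima on both sides as optimised at B3LYP-D3(BJ)/def2-SVP, comes to 58.1 kcal/mol at B3LYP-D3(BJ)/def2-SVP, 56.1 kcal/mol at B3LYP-D3(BJ)/6-31G(d), 54.0 kcal/mol at B3LYP-D3(BJ)/def2-TZVP, 66.7 kcal/mol at ωB97X-D/def2-SVP and 60.4 kcal/mol at ωB97M-V/def2-TZVP.

B: And measured against the level of the geometry itself?

A: Going from B3LYP-D3(BJ)/def2-SVP to B3LYP-D3(BJ)/6-31G(d)//B3LYP-D3(BJ)/def2-SVP, in electronic energy in the gas phase, lowers the barrier, counted from the reactant at its lowest located minimum, by 2.0 kcal/mol. Likewise, going from B3LYP-D3(BJ)/def2-SVP to B3LYP-D3(BJ)/def2-TZVP//B3LYP-D3(BJ)/def2-SVP, in electronic energy in the gas phase, lowers the barrier, counted from the reactant at its lowest located minimum, by 4.0 kcal/mol. Going from B3LYP-D3(BJ)/def2-SVP to ωB97X-D/def2-SVP//B3LYP-D3(BJ)/def2-SVP, in electronic energy in the gas phase, raises the barrier, counted from the reactant at its lowest located minimum, by 8.6 kcal/mol.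

B: Where does the step lead?

A: The path has a reaction energy of 25.2 kcal/mol in electronic energy between the minima at the two ends of the path at ωB97M-V/def2-TZVP//B3LYP-D3(BJ)/def2-SVP in the gas phase. It also has a reaction energy of 29.9 kcal/mol in electronic energy between the minima at the two ends of the path at B3LYP-D3(BJ)/def2-SVP in the gas phase. The step shows a reaction energy of 27.3 kcal/mol in electronic energy between the separate, relaxed molecules of the two sides at ωB97M-V/def2-TZVP//B3LYP-D3(BJ)/def2-SVP in the gas phase. The blind forecast of 18.0 kcal/mol for the reaction energy in electronic energy between the separate, relaxed molecules of the two sides at ωB97M-V/def2-TZVP//B3LYP-D3(BJ)/def2-SVP in the gas phase lies 9.3 kcal/mol under the calculated value.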